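`C[S@@:4]([CH2:2][C:6](Cl)=[CH2:3])=[N:5]C(=O)C(F)(F)F`

Sulfur S4 in `C[S@@:4]([CH2:2][C:6](Cl)=[CH2:3])=[N:5]C(=O)C(F)(F)F>>C[S:4][N:5](C(=O)C(F)(F)F)[CH2:3][C:6](Cl)=[CH2:2]` carries a methyl group and the allyl chain through C2, and it is doubly bonded to N5, which bears the trifluoroacetyl group. The chain runs from C2 to C6, which holds the chlorine, and on to the methylene end C3.

The step drawn here, read from left to right, is a [2,3] rearrangement of an allyl sulfilimine to an N-allyl sulfenamide.

Which bonds change? The new bond C3-N5 forms, and C2-S4 breaks. Within the chain, C6-C2 rises to a double bond and C3-C6 drops to a single bond. In the product, sulfur keeps its methyl group and has a single bond to N5, and the chlorine remains on C6.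

The saddle point and the minima on both sides were optimised at B3LYP-D3(BJ)/def2-SVP, and the other levels here are single points on those geometries. How high is the barrier at the level where the geometries were found? Unless something else is named, barriers are counted from the reactant at its lowest located minimum and given in electronic energy, in the gas phase, at B3LYP-D3(BJ)/def2-SVP. The calculation finds a barrier of 11.5 kcal/mol at B3LYP-D3(BJ)/def2-SVP in the gas phase, in electronic energy, above the reactant at its lowest located minimum.

What do the single points give for that barrier? Two of these levels share a basis set, and the third uses the basis set of the geometry's own level. The first of the pair gives a barrier of 15.2 kcal/mol at B3LYP/6-31G(d)//B3LYP-D3(BJ)/def2-SVP in the gas phase, in electronic energy, above the reactant at its lowest located minimum. The second of the pair gives a barrier of 17.5 kcal/mol at M06-2X/6-31G(d)//B3LYP-D3(BJ)/def2-SVP in the gas phase, in electronic energy, above the reactant at its lowest located minimum. The third level brings a barrier of 17.5 kcal/mol at ωB97X-D/def2-SVP//B3LYP-D3(BJ)/def2-SVP in the gas phase, in electronic energy, above the reactant at its lowest located minimum.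

What separates product from reactant, level by level? Starting from the geometry's own level, the step carries a -25.4 kcal/mol reaction energy at B3LYP-D3(BJ)/def2-SVP in the gas phase, in electronic energy, between the reactant and the product, each at its lowest located minimum. The first of the pair assigns it a -21.9 kcal/mol reaction energy at B3LYP/6-31G(d)//B3LYP-D3(BJ)/def2-SVP in the gas phase, in electronic energy, between the reactant and the product, each at its lowest located minimum. The second of the pair assigns it a -25.6 kcal/mol reaction energy at M06-2X/6-31G(d)//B3LYP-D3(BJ)/def2-SVP in the gas phase, in electronic energy, between the reactant and the product, each at its lowest located minimum. The third level assigns it a -27.0 kcal/mol reaction energy at ωB97X-D/def2-SVP//B3LYP-D3(BJ)/def2-SVP in the gas phase, in electronic energy, between the reactant and the product, each at its lowest located minimum.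

How far does each single-point barrier stand from the barrier at the geometry's own level? For the first of the pair, going from B3LYP-D3(BJ)/def2-SVP to B3LYP/6-31G(d)//B3LYP-D3(BJ)/def2-SVP, in electronic energy in the gas phase, raises the barrier, counted from the reactant at its lowest located minimum, by 3.7 kcal/mol. For the second of the pair, going from B3LYP-D3(BJ)/def2-SVP to M06-2X/6-31G(d)//B3LYP-D3(BJ)/def2-SVP, in electronic energy in the gas phase, raises the barrier, counted from the reactant at its lowest located minimum, by 6.0 kcal/mol. For the third level, going from B3LYP-D3(BJ)/def2-SVP to ωB97X-D/def2-SVP//B3LYP-D3(BJ)/def2-SVP, in electronic energy in the gas phase, raises the barrier, counted from the reactant at its lowest located minimum, by 6.0 kcal/mol. Outside that comparison, ωB97M-V/def2-TZVP, which benchmarks usually find more accurate, gives this step a barrier of 23.5 kcal/mol and a reaction energy of -16.4 kcal/mol on the same geometries.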